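The azide `CC(C)[N:2]=[N+:3]=[N-:9]` bears an isopropyl group on N2, whose carbon is branched, with two methyl groups and a hydrogen. N3 sits between N2 and N9, and N9 is the terminal nitrogen, with no substituent. The alkyne `c1cc([C:5]#[CH:4])co1` bears a furan ring on C5 and a hydrogen on C4, and the ring carbon attached to C5 is not itself bonded to the ring oxygen. Each molecule offers two ends, one substituted and one bare: N2 and N9 on the azide, C5 and C4 on the alkyne.

Two bonds form whichever way the molecules meet, and the ends can be joined in two ways. On the substituted carbon at substituted nitrogen path, drawn as `CC(C)[N:2]=[N+:3]=[N-:9].c1cc([C:5]#[CH:4])co1>>CC(C)[n:2]1[n:3][n:9][cH:4][c:5]1-c1ccoc1`, N2-C5 and N9-C4 form. Its product `CC(C)[n:2]1[n:3][n:9][cH:4][c:5]1-c1ccoc1` has the isopropyl group and the furan ring on neighbouring ring atoms, N2 and C5. On the substituted carbon at terminal nitrogen path, drawn as `CC(C)[N:2]=[N+:3]=[N-:9].c1cc([C:5]#[CH:4])co1>>CC(C)[n:2]1[n:3][n:9][c:5](-c2ccoc2)[cH:4]1`, N2-C4 and N9-C5 form. In its product `CC(C)[n:2]1[cH:4][c:5](-c2ccoc2)[n:9][n:3]1`, C4 stands next to N2 and keeps its hydrogen, and the furan ring sits on C5, which is bonded to N9. Nothing breaks on either path as drawn: N2-N3, N3-N9 and C4-C5 all remain as bonds of the new five-membered ring.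

The forecaster mistook N9 for the more nucleophilic end, which in an azide is the substituted nitrogen, here N2. It reasoned that C5 would be the alkyne carbon whose partial positive character conjugation with the furan ring could best support. On that basis, the forecaster argued that the pairing of N9 with C5 should be the electronic preference. The forecaster thought that the other orientation would force the isopropyl group on N2 and the furan ring on C5 side by side, and that the branched group would make itself felt at the transition state. The N9-C5 pairing should avoid that contact, with only the hydrogen on C4 next to the isopropyl group. The forecaster expected that the substituted carbon at terminal nitrogen path would have the lower barrier.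

Here the level is ωB97M-V/def2-TZVP//B3LYP-D3(BJ)/def2-SVP in the gas phase, energies are told in electronic energy and a barrier is measured from the separated molecules, save where something else is named. Turning to the two barriers, the blind forecast that the substituted carbon at terminal nitrogen path would have the lower barrier does not hold: the barrier in electronic energy above the separated molecules at ωB97M-V/def2-TZVP//B3LYP-D3(BJ)/def2-SVP in the gas phase on the substituted carbon at terminal nitrogen path, 19.4 kcal/mol, and that on the substituted carbon at substituted nitrogen path, 18.9 kcal/mol, are about the same.

What do the two transition states look like? In each, the reacting atoms form a ring of five atoms. Each one raises the same question: how much of each new bond is in place at that point? To follow the forming bonds, bond orders are Wiberg bond orders in the IAO basis, at B3LYP-D3(BJ)/def2-SVP. N2-C5 has made 20% of its change in bond order at the transition state of the substituted carbon at substituted nitrogen path, and N9-C4 has made 24% of its change in bond order. N9-C4 and N2-C5 are about equally far along at the transition state of the substituted carbon at substituted nitrogen path.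

Now the rival orientation, with N2-C4 and N9-C5 as its forming bonds. N2-C4 has made 23% of its change in bond order at the transition state of the substituted carbon at terminal nitrogen path, and N9-C5 has made 20% of its change in bond order. At the transition state of the substituted carbon at terminal nitrogen path, N2-C4 and N9-C5 are about equally far along. Set side by side, the two paths are about the same in the mean share of their change in bond order that the two forming bonds have made and the synchronicity, all at the transition state. As for the position of these saddle points along the reaction, the transition state is early in both paths.

Now the energies of the two saddle points. The barrier in electronic energy above the separated molecules at ωB97M-V/def2-TZVP//B3LYP-D3(BJ)/def2-SVP in the gas phase of the substituted carbon at substituted nitrogen path and that of the substituted carbon at terminal nitrogen path lie 0.5 kcal/mol apart, which counts as about the same. As to the fork itself, the substituted carbon at substituted nitrogen path and the substituted carbon at terminal nitrogen path lie too close to name a winner. Turning to the level that supplied the geometries, the barrier in electronic energy above the separated molecules at B3LYP-D3(BJ)/def2-SVP in the gas phase on the substituted carbon at terminal nitrogen path, 13.6 kcal/mol, and that on the substituted carbon at substituted nitrogen path, 13.3 kcal/mol, are about the same.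

What remains is the end of each path: the two products drawn at the outset, with the isopropyl group and the furan ring on neighbouring atoms in one and apart in the other. For these two, the reaction energy in electronic energy between the separate, relaxed molecules of the two sides at ωB97M-V/def2-TZVP//B3LYP-D3(BJ)/def2-SVP in the gas phase on the substituted carbon at substituted nitrogen path, -73.8 kcal/mol, is higher than that on the substituted carbon at terminal nitrogen path, -75.0 kcal/mol.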